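Take `Cl[C:9]1=[CH:5]C[CH:7]=[CH:3]1.C/[N:6]=[CH:2]/c1ccoc1>>C[N:6]1[C@@H:5]2C[C@@H:7]([CH:3]=[C:9]2Cl)[C@H:2]1c1ccoc1`: two bonds have to be made, C7-C2 and C5-N6. C7 and C5 are the two ends of the diene in the five-membered ring, and C2 and N6 are the carbon and the nitrogen of the imine. So C7 meets the carbon and C5 meets the nitrogen. The double bond C2-N6 has to give way as well: C2-N6 drops to a single bond. In the ring, C7-C3 drops to a single bond, C9-C5 drops to a single bond, and C3-C9 rises to a double bond. The chlorine stays on C9, the furan ring stays on C2, and the methyl group stays on N6. The methylene carbon between C5 and C7 takes no part in any bond change as drawn.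

The step drawn here, read from left to right, is a hetero-Diels-Alder reaction of a diene with a heterodienophile.

At the saddle point the reacting atoms form a ring of six atoms, and the shape is endo. That saddle point and the minima on both sides were optimised at B3LYP-D3(BJ)/def2-SVP, and every other level used here is a single point on those geometries. As someone deciding whether to trust a number, I want to ask two things. How high is the barrier, and how far does that number differ from level to level? What does the energy balance between the two sides come to?

Here the level is B3LYP-D3(BJ)/def2-SVP in the gas phase, energies are told in electronic energy and a barrier is measured from the separated molecules, save where something else is named.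

The shifts come before the barriers. The first single point changes the basis set alone: set against B3LYP-D3(BJ)/def2-SVP, B3LYP-D3(BJ)/def2-TZVP//B3LYP-D3(BJ)/def2-SVP raises the barrier, counted from the separated molecules, by 5.1 kcal/mol; both barriers are in electronic energy in the gas phase. Three further levels keep that basis set and change the functional. With the first of them, set against B3LYP-D3(BJ)/def2-SVP, M06-2X/def2-TZVP//B3LYP-D3(BJ)/def2-SVP raises the barrier, counted from the separated molecules, by 6.0 kcal/mol; both barriers are in electronic energy in the gas phase. The second of the three is another functional again: set against B3LYP-D3(BJ)/def2-SVP, PBE0-D3(BJ)/def2-TZVP//B3LYP-D3(BJ)/def2-SVP raises the barrier, counted from the separated molecules, by 1.5 kcal/mol; both barriers are in electronic energy in the gas phase. The third completes the group: set against B3LYP-D3(BJ)/def2-SVP, ωB97M-V/def2-TZVP//B3LYP-D3(BJ)/def2-SVP raises the barrier, counted from the separated molecules, by 6.1 kcal/mol; both barriers are in electronic energy in the gas phase. One level remains, on the basis set of the geometry's own level: set against B3LYP-D3(BJ)/def2-SVP, ωB97X-D/def2-SVP//B3LYP-D3(BJ)/def2-SVP raises the barrier, counted from the separated molecules, by 3.7 kcal/mol; both barriers are in electronic energy in the gas phase.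

Now the barriers themselves, in the same order of levels, starting from the geometry's own. On the geometries optimised at B3LYP-D3(BJ)/def2-SVP, the saddle point's and those of the minima on both sides, the barrier in electronic energy above the separated molecules in the gas phase comes to 21.4 kcal/mol at B3LYP-D3(BJ)/def2-SVP, 26.5 kcal/mol at B3LYP-D3(BJ)/def2-TZVP, 27.4 kcal/mol at M06-2X/def2-TZVP, 22.9 kcal/mol at PBE0-D3(BJ)/def2-TZVP, 27.5 kcal/mol at ωB97M-V/def2-TZVP and 25.1 kcal/mol at ωB97X-D/def2-SVP.

The balance between the two sides is the remaining question. The calculation at the geometry's own level arrives at a reaction energy that comes to -12.9 kcal/mol in electronic energy between the separate, relaxed molecules of the two sides at B3LYP-D3(BJ)/def2-SVP in the gas phase. Changing the basis set alone leads to a reaction energy that comes to -5.0 kcal/mol in electronic energy between the separate, relaxed molecules of the two sides at B3LYP-D3(BJ)/def2-TZVP//B3LYP-D3(BJ)/def2-SVP in the gas phase. Next in the same order stands a reaction energy that comes to -12.2 kcal/mol in electronic energy between the separate, relaxed molecules of the two sides at M06-2X/def2-TZVP//B3LYP-D3(BJ)/def2-SVP in the gas phase. Then comes a reaction energy that comes to -15.9 kcal/mol in electronic energy between the separate, relaxed molecules of the two sides at PBE0-D3(BJ)/def2-TZVP//B3LYP-D3(BJ)/def2-SVP in the gas phase. The third of that group brings a reaction energy that comes to -15.1 kcal/mol in electronic energy between the separate, relaxed molecules of the two sides at ωB97M-V/def2-TZVP//B3LYP-D3(BJ)/def2-SVP in the gas phase. The series closes with a reaction energy that comes to -20.2 kcal/mol in electronic energy between the separate, relaxed molecules of the two sides at ωB97X-D/def2-SVP//B3LYP-D3(BJ)/def2-SVP in the gas phase.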